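`[CH:7]#[N+:8][NH-:5].CO/[CH:3]=[CH:9]/[N+](=O)[O-]`

Two bonds have to be made here: C7-C3 forms and N5-C9 forms. Nothing is broken outright. The three-atom partner `[CH:7]#[N+:8][NH-:5]` carries C7 at one end and N5 at the other, with N8 between them. The alkene `CO/[CH:3]=[CH:9]/[N+](=O)[O-]` has a methoxy group on C3 and a nitro group on C9. Joining end to end gives `CO[C@H:3]1[CH:7]=[N:8][NH:5][C@@H:9]1[N+](=O)[O-]`, a five-membered ring as drawn, in which C7 is attached to the carbon with the methoxy group and N5 to the carbon with the nitro group. Along the way C3-C9 drops to a single bond, and the triple bond drawn between C7 and N8 is left as a double bond in the product.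

At the saddle point the reacting atoms C7, N8, N5, C9 and C3 form a ring of five atoms. The structures of that saddle point and of the minima on both sides were optimised at B3LYP-D3(BJ)/def2-SVP in the gas phase; every other level named below is a single point on those structures.

For somebody who wants to use such a result, the open questions are practical ones. How high is the barrier that the two separate molecules have to cross? How much does the answer depend on the level chosen for the energy? And what does ring closure give back?

A word on conventions is due: what follows is electronic energy at B3LYP-D3(BJ)/def2-SVP in the gas phase wherever nothing else is named, with each barrier counted from the separated molecules. The geometry's own level yields a 4.9 kcal/mol barrier in electronic energy above the separated molecules at B3LYP-D3(BJ)/def2-SVP in the gas phase. Next in the list stands a 10.2 kcal/mol barrier in electronic energy above the separated molecules at B3LYP/6-31G(d)//B3LYP-D3(BJ)/def2-SVP in the gas phase. With the third level the calculation finds a 7.6 kcal/mol barrier in electronic energy above the separated molecules at B3LYP-D3(BJ)/def2-TZVP//B3LYP-D3(BJ)/def2-SVP in the gas phase. The fourth level returns a 10.5 kcal/mol barrier in electronic energy above the separated molecules at ωB97X-D/def2-TZVP//B3LYP-D3(BJ)/def2-SVP in the gas phase.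

Now the energy of the whole step, in the same order of levels. The geometry's own level has a -57.4 kcal/mol reaction energy in electronic energy between the separate, relaxed molecules of the two sides at B3LYP-D3(BJ)/def2-SVP in the gas phase. The second entry is a -52.6 kcal/mol reaction energy in electronic energy between the separate, relaxed molecules of the two sides at B3LYP/6-31G(d)//B3LYP-D3(BJ)/def2-SVP in the gas phase. Then comes a -51.0 kcal/mol reaction energy in electronic energy between the separate, relaxed molecules of the two sides at B3LYP-D3(BJ)/def2-TZVP//B3LYP-D3(BJ)/def2-SVP in the gas phase. The remaining value is a -59.8 kcal/mol reaction energy in electronic energy between the separate, relaxed molecules of the two sides at ωB97X-D/def2-TZVP//B3LYP-D3(BJ)/def2-SVP in the gas phase.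

What remains is the distance of each barrier from the one at the geometry's own level. Going from B3LYP-D3(BJ)/def2-SVP to B3LYP/6-31G(d)//B3LYP-D3(BJ)/def2-SVP, in electronic energy in the gas phase, raises the barrier, counted from the separated molecules, by 5.2 kcal/mol. Going from B3LYP-D3(BJ)/def2-SVP to B3LYP-D3(BJ)/def2-TZVP//B3LYP-D3(BJ)/def2-SVP, in electronic energy in the gas phase, raises the barrier, counted from the separated molecules, by 2.6 kcal/mol. Going from B3LYP-D3(BJ)/def2-SVP to ωB97X-D/def2-TZVP//B3LYP-D3(BJ)/def2-SVP, in electronic energy in the gas phase, raises the barrier, counted from the separated molecules, by 5.5 kcal/mol.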